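Where on its path does the saddle point of `CC(C)(C)[C:3]1=[CH:2][CH2:4][CH2:6]1>>CC(C)(C)[C:3]([CH:2]=[CH2:4])=[CH2:6]` lie, and how does that stand among steps of its own kind?

Let us begin with the bonds. C4-C6 is the bond that has to break, and the step joins no new pair of atoms. Then C4-C2 rises to a double bond, C3-C6 rises to a double bond, and C2-C3 drops to a single bond.

The step drawn here, read from left to right, is an electrocyclic ring opening of a cyclobutene.

Now read the two structures slowly, keeping the labels in view. The reactant is a cyclobutene: a four-membered ring of carbon atoms that runs from C3 to C2, on to C4, on to C6 and back to C3. The double bond of the ring is C2-C3, and C4-C2, C4-C6 and C3-C6 are single bonds. The product has no ring. The same four atoms form an open chain in the order C4, C2, C3, C6, with a double bond at each end of the chain and the single bond C2-C3 between them: a conjugated diene.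

What sits on these atoms? C3 bears the one substituent of the molecule, a tert-butyl group, joined through its quaternary carbon, so C3 carries no hydrogen at all. C2 carries one hydrogen. C4 and C6 are methylene carbons with two hydrogens each, and they are the two ends of the bond that breaks. These two ends differ in their neighbours: C6 is bonded to C3, the carbon with the tert-butyl group, while C4 is bonded to C2, the carbon with the hydrogen. C3 has no bond to C4.

In the product, C4 and C6 are the two terminal methylene groups of the chain, C4 double-bonded to C2 and C6 double-bonded to C3. The tert-butyl group is still on C3, now an inner carbon of the diene. No hydrogen moves, and the tert-butyl group comes through the step untouched. Reactant and product are isomers, each with eight carbon atoms, and every change lies among the four labelled atoms.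

The calculation follows the path from the saddle point down to both ends, the ring at one end and the diene at the other. How much of the change in C4-C6 has taken place at the saddle point?

A bond's progress is the share made of its change in Wiberg bond order from end to end of the path; the energies, electronic, in the gas phase, at B3LYP-D3(BJ)/def2-SVP, count from the minimum at the reactant end of the path. 36.9 kcal/mol up to the saddle point, -4.6 kcal/mol from end to end of the path. At the saddle point C4-C6 measures 2.16 Å (bond order 0.62). There the breaking bond has come 41% of its way; in its class, 210 steps computed alike, the median is 45% and eight of ten lie between 41% and 49%: this step lies at the lower edge of that span, within a point of its end. Of these steps the half with a reaction energy of -9.5 kcal/mol or under has its saddle points at a median of 46%, the other half at 43%: 3 points apart, the more downhill half the further along, but step by step no tie bears it out (a correlation of +0.08 between reaction energy and progress): in this class the two halves do not part clearly; this step is of the less downhill half. Three classes, computed alike and ordered by their median reaction energies, each with that median and, behind it, the median of how far the bonds have come at its saddle points: a 1,3-dipolar cycloaddition of a nitrile sulfide to an alkyne, 205 steps: -75.4 kcal/mol, 18%; a [2+2] cycloaddition of two ketenes to a cyclobutane-1,3-dione, 68 steps: -27.8 kcal/mol, 39%; this step's class, 210 steps: -9.5 kcal/mol, 45%. Within 4 points of the median of this step's class: there lie eight of ten or more of its steps, and so much a next step of the class has to allow for.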